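`CC(C)(C)O/[CH:9]=[CH:3]/[CH2:2][N:7]=[N+:6]=[N-:4]`

N4-C9 to make, N7-C2 to break: those are the two bonds you have to find in `CC(C)(C)O/[CH:9]=[CH:3]/[CH2:2][N:7]=[N+:6]=[N-:4]>>CC(C)(C)O[C@H:9]([CH:3]=[CH2:2])[N:4]=[N+:6]=[N-:7]`. As drawn, from left to right, this step is a [3,3]-sigmatropic shift of an allylic azide (Winstein rearrangement). What is the starting molecule? Read it from the left: a tert-butyl group on an oxygen, that oxygen on C9, and C9 joined by a double bond to C3. C9 carries one hydrogen besides the oxygen, and C3 carries one hydrogen too. A single bond joins C3 to C2, a methylene carbon, and C2 holds the azide group through N7. The azide chain is N7, N6, N4, with the formal plus charge on N6 and the formal minus charge on N4, its free end. Which atoms react? C2 and C9, the two ends of the chain C2, C3, C9, and N7 and N4, the two ends of the azide. N7-C2 breaks, N4-C9 forms, C2-C3 rises to a double bond and C3-C9 drops to a single bond. What is new in the product? C2 is a terminal methylene, C9 is a stereocentre bearing hydrogen, the tert-butoxy oxygen, C3 and N4, and N7 is the free end of the azide.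

B3LYP-D3(BJ)/def2-SVP, gas phase, for energies, geometries and harmonic frequencies alike; in this class one molecule passes through the saddle point, and both barriers count from the reactant at its lowest located minimum. To the electronic barrier is added the change in zero-point energy, the energy that a molecule's vibrations keep even at absolute zero. This step's barrier goes from 19.9 kcal/mol in electronic energy to 18.8 kcal/mol with zero-point energy: by -1.1 kcal/mol. The class is counted over 71 steps: their median correction is -1.4 kcal/mol, and four in five of them fall between -1.6 kcal/mol and -1.1 kcal/mol; the step told here lies at the upper end of that range. For a further step of the class: its electronic barrier less 1.4 kcal/mol, margin 0.3 kcal/mol: enough in at least four of five counted steps. Applied here the rule yields 18.5 kcal/mol, the calculation 18.8 kcal/mol; that leaves 0.3 kcal/mol, which is inside the margin.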